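What happens at the reacting atoms of this diazo ketone, and how high is the barrier of the step? Let us read the groups off the drawing: `O=[C:5]([CH:7]=[N+:6]=[N-:3])[CH2:4]Cc1ccc(C(F)(F)F)cc1>>[N:3]#[N:6].O=[C:5]=[CH:7][CH2:4]Cc1ccc(C(F)(F)F)cc1`. The step drawn here, read from left to right, is a Wolff rearrangement.

The reactant is a single molecule. Its carbonyl carbon, C5, bears the oxygen and two carbon neighbours. One neighbour is C7, a carbon with one hydrogen, and C7 carries the diazo group. In that group N6 is the central nitrogen, with a formal positive charge, and N3 is the terminal nitrogen, with a formal negative charge. The other neighbour of C5 is C4, a methylene carbon. C4 is joined to a second methylene group, which carries a benzene ring, and that ring bears a trifluoromethyl group para to the chain. The ring and its trifluoromethyl group lie beyond the reacting atoms, and none of their bonds changes.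

Now the bonds. C4-C5 breaks and C4-C7 forms, so the methylene carbon C4 passes from C5 to the neighbouring carbon C7. C7-N6 breaks as well, and N6 and N3 leave as a separate molecule, dinitrogen, `[N:3]#[N:6]`. The N6-N3 bond, drawn double in the reactant, is a triple bond in that molecule. C5-C7 rises to a double bond. The organic product is the ketene `O=[C:5]=[CH:7][CH2:4]Cc1ccc(C(F)(F)F)cc1`: C5 now bears the oxygen and a double bond to C7, and C7 bears its hydrogen and C4.

On geometries from B3LYP-D3(BJ)/def2-SVP throughout: electronic energies in the gas phase, with barriers from the reactant at its lowest located minimum. At B3LYP-D3(BJ)/def2-SVP this step's barrier is 43.6 kcal/mol, at ωB97M-V/def2-TZVP 33.1 kcal/mol: a move by -10.5 kcal/mol. Over 101 steps of the class, computed alike, that change has a median of -10.2 kcal/mol; its middle eight tenths run from -11.1 kcal/mol to -8.2 kcal/mol: this step lies inside that span. In eight of ten or more of these steps the class's median, added to the barrier at B3LYP-D3(BJ)/def2-SVP, gave the barrier at ωB97M-V/def2-TZVP to within 2.0 kcal/mol: on a next step of the class computed alike allow for that much. For this step too the sum came within the allowance: 33.4 kcal/mol, 0.3 kcal/mol from its barrier at ωB97M-V/def2-TZVP; with nothing added the two barriers lie 10.5 kcal/mol apart; this step is one of the 101 steps counted.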